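`[NH:8]=[CH2:2].CO[NH:9][CH:4]=[CH2:3]`

The nitrogen N9 of the methoxyamine carries a methoxy group, the hydrogen H9 and a vinyl group, whose inner carbon C4 bears one hydrogen and whose outer carbon C3 is a methylene end; its partner, methanimine, has a methylene end at C2, double-bonded to N8, which bears one hydrogen: `[NH:8]=[CH2:2].CO[NH:9][CH:4]=[CH2:3]>>CO/[N:9]=[CH:4]\[CH2:3][CH2:2][NH2:8]`. A carbon-carbon bond forms, a hydrogen-nitrogen bond forms, a hydrogen-nitrogen bond breaks, a carbon-nitrogen single bond becomes a double bond, a carbon-carbon double bond becomes a single bond and a carbon-nitrogen double bond becomes a single bond: this step and the other members of its class, steps that start from two molecules, taken from a public data set and computed anew, share this pattern of bonds. In the steps of one class the same bonds change and the same ones share an atom; the members have at most 10 non-hydrogen atoms.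

The two molecules are joined through their methylene ends: the new bond C2-C3 forms. In the same step, H9 passes from one nitrogen to the other, as N9-H9 breaks and N8-H9 forms. The three other changes are changes of bond order. C3-C4 drops to a single bond, C4-N9 rises to a double bond, and C2-N8 drops to a single bond. At the saddle point the reacting atoms C2, C3, C4, N9, H9 and N8 form a ring of six atoms. The product is an open-chain oxime ether: N9 is now doubly bonded to C4, C2 and C3 are methylene groups joined by the new C2-C3 bond, and N8 is an amino nitrogen with two hydrogens.

On geometries from B3LYP-D3(BJ)/def2-SVP throughout: electronic energies in the gas phase, with barriers from the separated molecules. This step's barrier reads 9.8 kcal/mol at B3LYP-D3(BJ)/def2-SVP and 18.4 kcal/mol at ωB97M-V/def2-TZVP, a move by +8.6 kcal/mol. The 34 steps of its class computed alike show +8.2 kcal/mol in the median for that change, eight of ten between +6.6 kcal/mol and +9.2 kcal/mol: this step lies inside that span. What to allow for on a next step of this class computed alike: 1.6 kcal/mol around the barrier at B3LYP-D3(BJ)/def2-SVP with the class's median added, as in eight of ten or more of these steps. If nothing is added, this step's barrier at B3LYP-D3(BJ)/def2-SVP is 8.6 kcal/mol off the one at ωB97M-V/def2-TZVP; with the median added the sum reads 18.0 kcal/mol and misses by 0.4 kcal/mol: within the allowance. This step is itself among the 34 steps counted.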